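In `C1CC[Se:1]C1.Clc1ccc([C:7](=[O:2])[O:6][OH:5])cc1>>C1CC[Se:1](=[O:5])C1.Clc1ccc([C:7]([OH:2])=[O:6])cc1`, Se1-O5 and H5-O2 have to form, and O5-H5 and O5-O6 have to break. As drawn, from left to right, this step is an oxidation of a selenide to the selenoxide by a peracid. Partner A is `C1CC[Se:1]C1`, which bears Se1, and partner B is `[O:2]=[C:7]([O:6][OH:5])c1ccc(Cl)cc1`, which bears O2, O5, O6, C7 and H5.

I look at what surrounds these atoms. Partner A is a saturated ring of five atoms, and its selenium carries two ring carbons and nothing else. In partner B, O5 carries H5 and is tied to O6. O6 sits on C7, and C7 also carries O2 as a double bond, plus the aromatic ring. A chlorine stands para to C7. So H5 leaves O5 for O2, an oxygen of the same molecule. O5 is the oxygen that ends up on selenium. O6 stays on C7. Reading the right-hand side, C7-O2 drops to a single bond and O6-C7 rises to a double bond. The selenium ring is still a ring of five atoms there.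

I now have my questions. Does O5 reach Se1 while H5 is still on O5? Which bond moves first? Which partner gives up electrons? What does it cost to bend each partner into shape?

I go to the saddle point. The calculation marks it with a single imaginary frequency of 267i cm-1. Its optimised structure has lengths of 2.37 Å for Se1-O5 and 1.76 Å for H5-O2 and 1.00 Å for O5-H5 and 1.74 Å for O5-O6 at the transition state. For comparison I take the start of the path, with an O5-O6 distance of 1.42 Å at the reactant end of the path and an O5-H5 distance of 1.00 Å.

How far has each bond come? By bond order is meant the Wiberg bond order in the IAO basis, by charge the IAO charge, at B3LYP-D3(BJ)/def2-SVP. I take O5-O6 and Se1-O5 as one pair. O5-O6 stands at 39% of its change in bond order at the transition state, and Se1-O5 stands at 29% of its change in bond order. The two bonds of H5 are the other pair. H5-O2 stands at 16% of its change in bond order, and O5-H5 stands at 0% of its change in bond order.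

Now the sequence. Along the path O5-O6 changes before O5-H5, and along the path H5-O2 lags behind Se1-O5. Along the path H5-O2 and O5-H5 change together. Where does this point lie between the two ends? The transition state is early, and the four forming and breaking bonds have made 21% of their change in bond order on average at the transition state.

Which motion carries the imaginary mode? Of the stretching of the four forming and breaking bonds in the imaginary mode, Se1-O5 makes up 50%. Of the stretching of the four forming and breaking bonds in the imaginary mode, O5-O6 makes up 49%.

Electrons next. Partner A has given up 0.36 e of charge at the transition state, and partner B has taken up 0.36 e of charge at the transition state. I check this on the atoms themselves. Se1 carries a charge of 0.10 e on Se1 at the reactant end of the path and a charge of 0.34 e on Se1 at the transition state. On O6 I read a charge of -0.18 e on O6 at the reactant end of the path and a charge of -0.31 e on O6 at the transition state.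

Energies now. Barriers are counted from the complex of the two partners; unless something else is named they are given in electronic energy, in the gas phase, at ωB97M-V/def2-TZVP//B3LYP-D3(BJ)/def2-SVP. Bending comes next. The electronic distortion energy of partner B at B3LYP-D3(BJ)/def2-SVP in the gas phase, 17.7 kcal/mol, is larger than that of partner A, 0.4 kcal/mol. Once bent, the partners meet with an electronic interaction energy of -18.6 kcal/mol between the two distorted partners at the transition state at B3LYP-D3(BJ)/def2-SVP in the gas phase.

Does this step pass through anything on the way? The path has a single stage. How high is the climb? The calculation gives a barrier of 16.0 kcal/mol at ωB97M-V/def2-TZVP//B3LYP-D3(BJ)/def2-SVP in the gas phase, in electronic energy, above the complex of the two partners. Where does the step end? It closes with a reaction energy of -42.4 kcal/mol at ωB97M-V/def2-TZVP//B3LYP-D3(BJ)/def2-SVP in the gas phase, in electronic energy, between the minima at the two ends of the path.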